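Notes to self, on the fork. Both paths start from the same structure, `CC[CH2:9][C:3]1([N+:6](=[O:1])[O-:2])CCC[CH2:11]1`: a five-membered carbon ring in which one ring carbon carries a nitro group and a propyl chain. In the labels below, that carbon is C3, the nitro nitrogen is N6 and its oxygens are O1 and O2. C3 has no hydrogen of its own, so the hydrogen that leaves has to come from a neighbour. That choice of neighbour is the whole difference between the paths.

Path 2 is drawn as `CCC[C:3]1([N+:6](=[O:1])[O-:2])CCC[CH2:11]1>>CCC[C:3]1=[CH:11]CCC1.[N:6](=[O:1])[OH:2]`. The hydrogen H11 comes off the ring carbon C11. H11-O2 forms, H11-C11 breaks, C3-N6 breaks, and C11-C3 rises to a double bond inside the ring, giving `CCCC1=CCCC1`.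

Path 1 is drawn as `CC[CH2:9][C:3]1([N+:6](=[O:1])[O-:2])CCCC1>>CC[CH:9]=[C:3]1CCCC1.[N:6](=[O:1])[OH:2]`. Here the hydrogen H9 comes off C9, the chain carbon attached to C3. H9-O2 forms, H9-C9 breaks, C3-N6 breaks, and C9-C3 rises to a double bond joining ring and chain, giving `CCC=C1CCCC1`.

So each path has one bond that forms and two that break. The ring stays five-membered and the chain keeps its three carbons on both sides of the arrow. N6 keeps both of its oxygens and leaves as nitrous acid, `O=NO`, and the formal charges drawn on the nitro group are gone from the product side.

What is open? How far have the bonds to the travelling hydrogen come at each transition state? Where does C3-N6 stand relative to them? How high is each barrier? And how do the two reaction energies compare?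

Bond progress needs a definition to lean on: the bond orders are of Wiberg's kind, in the IAO basis, at B3LYP-D3(BJ)/def2-SVP. Start with path 2, where H11 is in transit at the transition state: H11-O2 has made 50% of its change in bond order at the transition state of path 2, and H11-C11 has made 56% of its change in bond order. Now the same question for H9 on the other path: H9-O2 has made 47% of its change in bond order at the transition state of path 1, and H9-C9 has made 53% of its change in bond order.

Next, the heights of these two transition states, which need a convention. Unless something else is named, an energy here is an electronic energy at ωB97M-V/def2-TZVP on geometries from B3LYP-D3(BJ)/def2-SVP in the gas phase and a barrier is counted from the reactant at its lowest located minimum. In the calculation, from path 1 to path 2 the barrier in electronic energy above the reactant at its lowest located minimum at ωB97M-V/def2-TZVP//B3LYP-D3(BJ)/def2-SVP in the gas phase goes down by 2.6 kcal/mol, from 45.5 kcal/mol to 42.9 kcal/mol. Setting the two paths side by side, path 2 is favoured over path 1, of the paths computed.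

How do the two transition states compare in the progress of their bonds? The two paths are about the same in the mean share of their change in bond order that the three forming and breaking bonds have made, the share of its change in bond order that C3-N6 has made and the synchronicity, all at the transition state. The next bond to ask about is C3-N6, the one bond that both paths share among those that break. On the ring side, at the transition state of path 2, H11-O2 is less advanced than C3-N6, and at the transition state of path 2, C3-N6 is further along than H11-C11. On the chain side, at the transition state of path 1, H9-O2 is less advanced than C3-N6, and C3-N6 is further along than H9-C9 at the transition state of path 1.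

Now the product side. Both paths give nitrous acid, and the partner beside it is where the drawings part: the double bond sits between two ring carbons on path 2, and between a ring carbon and a chain carbon on path 1. For these two sets of separated products, the reaction energy in electronic energy between the separate, relaxed molecules of the two sides at ωB97M-V/def2-TZVP//B3LYP-D3(BJ)/def2-SVP in the gas phase on path 1, 22.8 kcal/mol, is higher than that on path 2, 21.2 kcal/mol.

A final pair of barriers, from the geometry optimisations themselves, goes in here for comparison with the gap above: the barrier in electronic energy above the reactant at its lowest located minimum at B3LYP-D3(BJ)/def2-SVP in the gas phase on path 2, 40.0 kcal/mol, is lower than that on path 1, 42.0 kcal/mol.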